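What could the forecaster see, and what was hidden? It had the two drawn structures, the list of bonds that change, the level and the medium. It had no energy, no length and no bond order from any calculation.

The structures themselves say this. The reactant is `[H]/[N:3]=[CH:1]/[O:6][CH2:5]C(N)=O` and the product is `NC(=O)[CH2:5][NH:3][CH:1]=[O:6]`. In the reactant the methylene carbon C5 is bonded to O6, and O6 is bonded to C1, which holds a double bond to N3. In the product C5 is bonded to N3, and C1 holds a double bond to O6. So C5-O6 breaks and C5-N3 forms. O6-C1 rises to a double bond, and C1-N3 drops to a single bond. The four reacting atoms C1, N3, C5 and O6 close a ring of four atoms at the transition state. C5 also carries a primary amide group, which is drawn the same on both sides.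

How did the forecaster reason toward a barrier? The forecaster pictured a single event in which C5 holds partial bonds to both heteroatoms. It reasoned that incoming nitrogen and leaving oxygen would be held at a small angle to each other, so that overlap should be poor and the barrier should be high. The forecaster thought that the amide group on C5 could spread the partial charge arising on that carbon, which should take something off the barrier. It also judged the imidate nitrogen to be a reasonably good internal nucleophile.

How did it reason toward the look of the transition state? The forecaster expected the product to be the more stable side, and it thought that this would pull the transition state somewhat toward the reactant. It expected the tightness of the ring to limit that pull. The forecaster expected a stretched C5-O6 and a slightly longer C5-N3, with both partial bonds close in degree, and its guess was a central transition state.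

Now the geometry. What must be known is how long the two partial bonds to C5 are. For reference, the calculation gives C5-O6 measuring 1.43 Å in the reactant as the data set optimised it and C5-N3 measuring 1.45 Å in the product as the data set optimised it. The saddle point shows lengths of 2.16 Å for C5-N3 and 2.10 Å for C5-O6 at the transition state, and it has a single imaginary frequency of 695i cm-1.

Lengths alone do not say how much bonding is left, so a bond-order measure is needed: the bond orders are of Wiberg's kind, in the IAO basis and the charges are IAO charges, at B3LYP-D3(BJ)/def2-SVP on the data set's geometries. The calculation gives C5-N3 with a bond order of 0.39 at the transition state and C5-O6 with a bond order of 0.37. The two other bonds of the ring appear as O6-C1 with a bond order of 1.37 and C1-N3 with a bond order of 1.63. On how far each has come: C5-N3 stands at 39% of its change in bond order, and C5-O6 stands at 60% of its change in bond order. As a mean, on average the two forming and breaking bonds stand at 50% of their change in bond order. The calculation also gives a synchronicity of 0.79 at the transition state.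

What about the charge on the migrating carbon? The calculation gives -0.11 e on C5 in the reactant as the data set optimised it, and beside it stands -0.12 e on C5 at the transition state.

How high is the saddle point? Before any energy, the convention: barriers are counted from the reactant as the data set optimised it; unless something else is named they are given in enthalpy, in the gas phase, at ωB97X-D3/def2-TZVP. The energies at ωB97X-D3/def2-TZVP are those of the data set of Grambow, Pattanaik and Green; the set checked that the motion of the imaginary mode fits the bonds that change and reports no path followed down from the saddle point; bond orders, charges and any energy named at B3LYP-D3(BJ)/def2-SVP are ours, on the data set's geometries. The calculation gives a 54.5 kcal/mol barrier in enthalpy at ωB97X-D3/def2-TZVP in the gas phase (above the reactant as the data set optimised it). Between the two sides it gives a reaction energy of -19.6 kcal/mol in enthalpy at ωB97X-D3/def2-TZVP in the gas phase (between the two sides as the data set optimised them). For the way back it gives a 74.1 kcal/mol reverse barrier in enthalpy at ωB97X-D3/def2-TZVP in the gas phase (above the product as the data set optimised it).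

The verdicts remain, item by item. On the forming bond: the blind forecast of 2.05 Å for C5-N3 at the transition state came out 0.11 Å too short, which counts as a hit. On the breaking bond: the forecast of 2.00 Å for C5-O6 came out 0.10 Å too short, which counts as a hit. On the position of the saddle point: the blind forecast that the transition state would be central holds: the transition state is central. On the barrier: the blind forecast of 48.0 kcal/mol for the barrier in enthalpy at ωB97X-D3/def2-TZVP in the gas phase (above the reactant as the data set optimised it) came out 6.5 kcal/mol too low.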